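`[Pd+:5](<-[OH:6][B-:1](O)(O)[c:4]1sccc1)(<-[P:2](C(C)(C)C)(c1c(cccc1)-c1ccccc1)C(C)(C)C)[c:3]1n(nc(c1/C=N/OCc1c(nns1)CC)C)C`

Two aryl groups meet in this coupling step: the pyrazolyl ring sits on palladium through C3, and the thienyl ring sits on boron through C4.

`[Pd+:5](<-[OH:6][B-:1](O)(O)[c:4]1sccc1)(<-[P:2](C(C)(C)C)(c1c(cccc1)-c1ccccc1)C(C)(C)C)[c:3]1n(nc(c1/C=N/OCc1c(nns1)CC)C)C>>[Pd:5]([c:3]1c(c(nn1C)C)/C=N/OCc1snnc1CC)(<-[OH:6][B:1](O)O)(<-[P:2](c1ccccc1-c1ccccc1)(C(C)(C)C)C(C)(C)C)[c:4]1cccs1`

In kind, the step is a transmetalation from a bound boronate. Boron B1 holds C4 and three hydroxyl groups, and the oxygen O6 of one of them also sits on Pd5. The pyrazolyl ring bears methyl groups and an oxime ether chain that ends in a thiadiazole ring with an ethyl group. Pd5 carries biphenylyl di-tert-butylphosphine through P2. C4 already touches Pd5 at the start, though the drawing shows no bond between the two. Pd5-C4 forms and C4-B1 breaks. OrbMol v2 (a neural network potential) yielded the energies and structures.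

A forecaster studied the drawing alone. The forecaster saw a cationic palladium centre with the thienyl carbon already leaning into the site opposite the phosphine, and judged that the small ring through palladium, oxygen, boron and carbon was preorganised and needed little reorganisation. An electron-rich thienyl on anionic, tetrahedral boron looked like a very good migrating group towards electrophilic palladium, which pointed to a modest barrier, though the strain of the small ring and the weakening effect of the phosphine opposite C4 kept it from vanishing. For the downhill drive, the forecaster counted on boron relaxing to trigonal planar, on the charges of palladium and boron cancelling in the gas phase, and on a real palladium to carbon sigma bond replacing a boron to carbon bond mistakenly taken to be weaker, though carbon generally bonds more strongly to boron than to palladium. Some of that gain was taken back, in this view, by the strong ion-pair attraction of the start, by the weak oxygen donor left opposite C3, and by thienyl sitting opposite phosphine. An easy, exothermic step suggested an early to central saddle point, with the palladium to C4 distance already near bonding and the bond from C4 to boron stretched only moderately.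

Now for the calculation. Gas-phase electronic energy is meant, counted from the starting form. The path passes through a saddle point 7.6 kcal/mol above the start. The path began from one initial conformer. The guess for the barrier, 9.0 kcal/mol, came out 1.4 kcal/mol too high. The step ends 4.3 kcal/mol below its start, leaving a return barrier of 11.9 kcal/mol. On the end minus the start the forecaster offered -17.0 kcal/mol, which is 12.7 kcal/mol too low. The potential was trained to match ωB97M-V/def2-TZVPD.

Turning to the geometry, around Pd5, C4 faces P2 and O6 faces C3 at the transition state. Pd5-C4 moves from 2.32 Å through 2.12 Å at the saddle point to 2.03 Å. The guess for the forming bond at the transition state, 2.22 Å, came out 0.10 Å too long. C4-B1 is 1.66 Å before the step and 1.98 Å at the saddle. On the breaking bond at the transition state the forecaster offered 1.87 Å, which is 0.11 Å too short. B1-O6 is 1.54 Å before the step, 1.47 Å in the transition state and 1.40 Å after the step. Before the step Pd5-P2 is 2.33 Å, at the transition state 2.38 Å, after the step 2.45 Å. Before the step Pd5-C3 is 1.99 Å, at the saddle point 1.98 Å, after the step 1.98 Å. Before the step the angle C3-Pd5-O6 is 170°, at the saddle point 166°, after the step 169°. No further arrangement of the groups round palladium was computed.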